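Which bonds have to be made and broken, by atom label, in `C[C@@]1(c2ccccc2)C[C@@H:7]2[C:5](=O)[O:9][C@H:2]1[CH:1]=[CH:8]2>>O=[C:5]=[O:9].C[C@@]1(c2ccccc2)C[CH:7]=[CH:8][CH:1]=[CH:2]1`?

As drawn, from left to right, this step is a retro-Diels-Alder loss of carbon dioxide from the bicyclic adduct of a 2-pyrone and an alkene.

Two bonds break: C7-C5 and C2-O9. C7-C8 rises to a double bond, C1-C2 rises to a double bond, and O9-C5 rises to a double bond. C8-C1 drops to a single bond. All of these atom pairs are already bonded in the reactant, and no bond forms between atoms that were unconnected.

How are these atoms arranged in the reactant? It is a bridged bicycle with C7 and C2 as its bridgeheads. Three bridges of two atoms each connect them: the lactone bridge of C5 and O9, the alkene bridge of C8 and C1, and a saturated bridge of a methylene carbon and a quaternary carbon.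

What does each reacting atom carry? C7 carries a hydrogen and is bonded to the methylene carbon, C5 and C8. C2 carries a hydrogen and is bonded to the quaternary carbon, O9 and C1. C5 is the carbonyl carbon, with its doubly bonded oxygen beside O9. C1 and C8 each carry a hydrogen. The methyl and phenyl groups are both attached to the quaternary carbon, which is next to C2 and is itself no reacting atom.

What is new in the products? The lactone bridge becomes carbon dioxide, with C5 doubly bonded to O9 and to the former carbonyl oxygen. The remaining carbons form one six-membered ring with a conjugated diene, and C7 and C2 are now alkene carbons.

In this class one molecule passes through the saddle point; level, geometries and harmonic frequencies: B3LYP-D3(BJ)/def2-SVP, gas phase; both barriers count from the reactant at its lowest located minimum.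

Zero-point energy is what a molecule's vibrations keep at absolute zero; a barrier takes in its change from starting point to saddle point.

In electronic energy 32.7 kcal/mol, with zero-point energy 30.1 kcal/mol: this reaction's correction comes to -2.6 kcal/mol.

59 reactions counted for the class: a median correction of -2.7 kcal/mol, four in five between -2.8 kcal/mol and -2.5 kcal/mol.

For a further reaction of the class: its electronic barrier less 2.7 kcal/mol, margin 0.2 kcal/mol: enough in at least four of five counted reactions.

32.7 kcal/mol less 2.7 kcal/mol leaves 30.0 kcal/mol; computed: 30.1 kcal/mol; the gap, 0.1 kcal/mol, lies inside the margin. With the geometries unchanged, a better level, ωB97M-V/def2-TZVP, gives this step an electronic barrier of 39.7 kcal/mol.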